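The forecaster's first thought went to the drawing `COC[N+:3]([BH-:5](C)C)=[C:1](C)C>>COC[N:3]([B:5](C)C)[CH:1](C)C`. Boron B5 carries H5 and a formal negative charge, nitrogen N3 carries a formal positive charge, and C1 is doubly bonded to N3. As drawn, from left to right, this step is a hydride shift from boron to carbon in the Lewis adduct of a borane and an imine. The step starts from the Lewis adduct of the borane and the imine, and the B-N bond stays; this calculation treats that adduct alone, in the gas phase.

The forecaster reasoned that the driving force should be large. It argued that the charge separation would vanish. It also expected a weak boron-hydrogen bond to give way to a strong carbon-hydrogen bond. The forecaster reasoned that the nitrogen lone pair would donate into the emptied boron orbital. C1 was thought to be electrophilic and hungry for hydride. The forecaster judged that the two methyl groups on boron would make the hydride readier to leave. It expected the methoxymethyl group on nitrogen to raise the electrophilicity of C1 slightly. The forecaster expected the geometry of the shift to cost some energy. The forecaster concluded that the transition state should be early because the step should release much energy and, as it mistakenly supposed, the hydride should only need to swing across a single bond; the shift in fact spans both B5-N3 and C1-N3. In the forecaster's view an early saddle point would have a modestly stretched boron-hydrogen bond and a carbon-hydrogen bond that would still be long. The forecaster guessed a figure for the barrier and a distance for each of these two bonds.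

The account now passes to the calculation, and throughout it the level is ωB97M-V/def2-TZVP//B3LYP-D3(BJ)/def2-SVP in the gas phase and the energies are given in electronic energy with zero-point energy, unless something else is named; a barrier is counted from the reactant at its lowest located minimum. The bond orders are of Wiberg's kind, in the IAO basis and the charges are IAO charges, at B3LYP-D3(BJ)/def2-SVP. For this step, the path runs in one stage, and its saddle point has a single imaginary frequency of 297i cm-1. The height of that saddle point comes out as a 22.5 kcal/mol barrier in electronic energy with zero-point energy above the reactant at its lowest located minimum at ωB97M-V/def2-TZVP//B3LYP-D3(BJ)/def2-SVP in the gas phase. The blind forecast of 17.0 kcal/mol for the barrier in electronic energy with zero-point energy above the reactant at its lowest located minimum at ωB97M-V/def2-TZVP//B3LYP-D3(BJ)/def2-SVP in the gas phase lies 5.5 kcal/mol under the calculated value. Between `COC[N+]([BH-](C)C)=C(C)C` and `COCN(B(C)C)C(C)C` the calculation places a -29.9 kcal/mol reaction energy in electronic energy with zero-point energy between the separate, relaxed molecules of the two sides at ωB97M-V/def2-TZVP//B3LYP-D3(BJ)/def2-SVP in the gas phase.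

The geometry of the bond that breaks comes next. The computed path opens with B5-H5 at 1.22 Å at the reactant end of the path, and then comes B5-H5 at 1.27 Å at the transition state. The forecast of 1.38 Å for B5-H5 is 0.11 Å longer than the calculated value. The new bond comes to H5-C1 at 1.10 Å at the product end of the path, and on the way there the optimised saddle point has H5-C1 at 1.91 Å at the transition state. The forecast of 1.45 Å for H5-C1 is 0.46 Å shorter than the calculated value.

Charges can be read for the three atoms of the shift. The boron centre appears as B5 with a charge of -0.03 e at the reactant end of the path, and then as B5 with a charge of 0.05 e at the transition state. The migrating atom appears as H5 with a charge of -0.06 e at the reactant end of the path, and then as H5 with a charge of -0.02 e at the transition state. The receiving carbon appears as C1 with a charge of 0.23 e at the reactant end of the path, and then as C1 with a charge of 0.32 e at the transition state.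

How far have the bonds come at the saddle point? The computed structure has an H5-C1 bond order of 0.12 and a B5-H5 bond order of 0.76. Around the nitrogen it has a C1-N3 bond order of 1.38 and a B5-N3 bond order of 0.66. H5-C1 stands at 13% of its change in bond order, and B5-H5 stands at 19% of its change in bond order. The two forming and breaking bonds have made 16% of their change in bond order on average, with a synchronicity of 0.78 at the transition state. In the motion across the saddle point, H5-C1 makes up 97% of the stretching of the two forming and breaking bonds in the imaginary mode, and B5-H5 makes up 3% of the stretching of the two forming and breaking bonds in the imaginary mode. On the position of the saddle point along the path: the blind forecast that the transition state would be early holds: the saddle point is early.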